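On the ketene side of `O=[C:9]=[CH:2]Cl.C1[CH:8]=[CH:6]1>>O=[C:9]1[C@@H:2](Cl)[C@@H:6]2C[C@H:8]12`, C2 carries a chlorine and a hydrogen and C9 carries the oxygen; on the alkene side, C6 and C8 each carry a hydrogen and are linked through a methylene group in a three-membered ring, the cyclopropene. As drawn, from left to right, this step is a [2+2] cycloaddition of a ketene with an alkene to a cyclobutanone. Two new bonds form: C2-C6 joins the chlorine-bearing carbon to one alkene carbon, and C9-C8 joins the ketene's central carbon to the other. C2-C9 drops to a single bond, and C8-C6 drops to a single bond. The product is a four-membered ring ketone, fused along C6-C8 to the three-membered ring of the former alkene, with C9 as its carbonyl carbon and the chlorine on the neighbouring ring carbon C2. Electronic energies in the gas phase, barriers from the separated molecules; both levels on geometries from B3LYP-D3(BJ)/def2-SVP. At B3LYP-D3(BJ)/def2-SVP this step's barrier is 9.0 kcal/mol, at B3LYP-D3(BJ)/def2-TZVP 10.6 kcal/mol: a move by +1.6 kcal/mol. Over 76 steps of the class, computed alike, that change has a median of +2.8 kcal/mol; its middle eight tenths run from +2.0 kcal/mol to +4.0 kcal/mol: this step lies under the lower end of that span. What carries over to a next step computed alike is the barrier at B3LYP-D3(BJ)/def2-SVP plus the class's median, with an allowance of 1.2 kcal/mol, as an estimate of the barrier at B3LYP-D3(BJ)/def2-TZVP: it held in eight of ten or more of these steps. For this step the sum of 9.0 kcal/mol and the median is 11.8 kcal/mol; the barrier at B3LYP-D3(BJ)/def2-TZVP is 10.6 kcal/mol, 1.2 kcal/mol away, within the allowance; without the median the distance is 1.6 kcal/mol; the allowance is the longer of the span's two sides from the median, so a step beyond the end nearer the median can still lie within the allowance. This step is one of the 76 steps counted.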